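`[H]/N=C1\[C:7](=[NH2+])[C@@:4](C)(O)[N:3]1[CH2-:8]`

C4-N3 breaks in this step; it is the one bond that is cut, and no bond between previously unjoined atoms is made. The reactant `[H]/N=C1\[C:7](=[NH2+])[C@@:4](C)(O)[N:3]1[CH2-:8]` is a four-membered ring that holds N3, C4, C7 and the carbon bearing the imine group. C4 carries a methyl group and a hydroxyl group, C7 carries the positively charged iminium nitrogen, and N3 carries the negatively charged methylene C8 outside the ring.

What becomes of the two ends once the ring is open? In the product `[H]/N=C(\[C:7](N)=[C:4](/C)O)[N:3]=[CH2:8]` the chain is neutral. C8-N3 rises to a double bond, and C7-C4 rises to a double bond as well, with an amino group left on C7 and the hydroxyl group still on C4. The formal charges of the reactant, plus on the iminium nitrogen and minus on C8, are both gone in the drawn product.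

Where were the structures found? The saddle point and the minima on both sides of it were optimised at B3LYP-D3(BJ)/def2-SVP in the gas phase; every other level is applied to those geometries as they stand. One convention comes before any energy: unless something else is named, an energy here is an electronic energy at B3LYP-D3(BJ)/def2-SVP in the gas phase, and a barrier is counted from the minimum at the reactant end of the path.

How high is the climb to the saddle point at the geometry's own level, and what does the ring opening give back? For the climb the calculation finds a barrier of 9.1 kcal/mol in electronic energy above the minimum at the reactant end of the path at B3LYP-D3(BJ)/def2-SVP in the gas phase. Between the closed ring and the open chain it finds a reaction energy of -35.5 kcal/mol in electronic energy between the minima at the two ends of the path at B3LYP-D3(BJ)/def2-SVP in the gas phase.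

What does the next level in the series give for the same quantities? The energies on the same structures amount to a barrier of 9.1 kcal/mol in electronic energy above the minimum at the reactant end of the path at B3LYP/def2-SVP//B3LYP-D3(BJ)/def2-SVP in the gas phase. The accompanying value for the whole step is a reaction energy of -35.5 kcal/mol in electronic energy between the minima at the two ends of the path at B3LYP/def2-SVP//B3LYP-D3(BJ)/def2-SVP in the gas phase. As for the difference, going from B3LYP-D3(BJ)/def2-SVP to B3LYP/def2-SVP//B3LYP-D3(BJ)/def2-SVP, in electronic energy in the gas phase, moves the barrier, counted from the minimum at the reactant end of the path, by 0.1 kcal/mol, which counts as about the same.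

What does the remaining level say? Here the ring opening comes with a barrier of 10.1 kcal/mol in electronic energy above the minimum at the reactant end of the path at ωB97M-V/def2-TZVP//B3LYP-D3(BJ)/def2-SVP in the gas phase. For the two ends of the path the result is a reaction energy of -38.5 kcal/mol in electronic energy between the minima at the two ends of the path at ωB97M-V/def2-TZVP//B3LYP-D3(BJ)/def2-SVP in the gas phase. Set against the geometry's own level, going from B3LYP-D3(BJ)/def2-SVP to ωB97M-V/def2-TZVP//B3LYP-D3(BJ)/def2-SVP, in electronic energy in the gas phase, moves the barrier, counted from the minimum at the reactant end of the path, by 1.0 kcal/mol, which counts as about the same.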